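Groups first, on `C[C:10]1=[CH:5][C@H:6]2[C:7](c3ccccc3)=[CH:11][C@@H:4]1[C:3](=O)[O:9]2>>O=[C:3]=[O:9].C[c:10]1[cH:4][cH:11][c:7](-c2ccccc2)[cH:6][cH:5]1`: C4 and C6 are the two bridgehead carbons, each bearing one hydrogen, with the carbonyl carbon C3 on C4 and the ring oxygen O9 on C6. Next to C4 stand C10, which carries a methyl group, and C11, which carries one hydrogen. Next to C6 stand C7, which carries the phenyl group, and C5, which carries one hydrogen. The step drawn here, read from left to right, is a retro-Diels-Alder loss of carbon dioxide from the bicyclic adduct of a 2-pyrone and an alkyne. The reactant is a six-membered carbon ring, C4, C11, C7, C6, C5, C10, spanned between C4 and C6 by a two-atom lactone bridge of C3 and O9. The carbon ring holds two double bonds, C10-C5 and C11-C7. Two bonds break: C4-C3 and C6-O9. That frees the bridge as carbon dioxide, the first product, in which O9-C3 rises to a double bond beside the carbonyl group of C3. The second product is a biphenyl bearing a methyl group. What is new in it is the benzene ring on the six carbons: C4-C11, C4-C10, C7-C6 and C6-C5, all drawn single in the reactant, gain double-bond character, and C11-C7 and C10-C5, drawn double in the reactant, become bonds of that ring. C4 and C6 now each bear one hydrogen and no bridge atom, and the methyl group on C10 stands para to the phenyl group on C7. Gas phase, electronic energies, barriers from the reactant at its lowest located minimum; the geometries come from B3LYP-D3(BJ)/def2-SVP. This step's barrier reads 15.4 kcal/mol at B3LYP/def2-SVP and 14.9 kcal/mol at B3LYP-D3(BJ)/def2-SVP, a move by -0.5 kcal/mol. Over 357 steps of the class, computed alike, that change has a median of -0.4 kcal/mol; its middle eight tenths run from -0.7 kcal/mol to -0.1 kcal/mol: this step lies inside that span. For a next step of this class computed alike, add the class's median to its barrier at B3LYP/def2-SVP and allow 0.3 kcal/mol either way for the barrier at B3LYP-D3(BJ)/def2-SVP: of the steps counted, eight of ten or more bear that out. If nothing is added, this step's barrier at B3LYP/def2-SVP is 0.5 kcal/mol off the one at B3LYP-D3(BJ)/def2-SVP; adding the median gives 15.0 kcal/mol and leaves 0.1 kcal/mol: within the allowance. This step is one of the 357 steps counted.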